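What sits on the reacting atoms of `C/[N:1]=[CH:3]/[C:9](C1CCC1)=[C:5](/C)[CH3:7]`? N1 carries a methyl group and a double bond to C3. C5 carries C7, a second methyl group and a double bond to C9. C9 carries the cyclobutyl ring. The isobutyl member, `CC(C)C[C:9](/[CH:3]=[N:1]/C)=[C:5](\C)[CH3:7]`, has an isobutyl group on C9 and is otherwise the same molecule.

The step as drawn is `C/[N:1]=[CH:3]/[C:9](C1CCC1)=[C:5](/C)[CH3:7]>>C[NH:1]/[CH:3]=[C:9](/C1CCC1)[C:5](C)=[CH2:7]`. H7-C7 breaks, H7-N1 forms, C7-C5 and C9-C3 rise to double bonds, and C5-C9 and C3-N1 drop to single bonds. H7 moves from one end of the chain N1, C3, C9, C5, C7 to the other. The varied group sits on C9, in the middle of that chain, two bonds from C7 and two bonds from N1. C9 itself never holds H7.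

What could a group in that place do to the barrier? From the structures alone, the forecaster reasoned that a carbon making and breaking no bond would pass on only weak effects. The forecaster judged that neither group would press on the migrating hydrogen and that both would donate mildly to the conjugated chain. The forecaster expected a slight help from the cyclobutyl ring and a slight cost from its rigidity to cancel. The two barriers should then be about the same.

The setting, unless another is named: electronic energy, ωB97M-V/def2-TZVP//B3LYP-D3(BJ)/def2-SVP, the gas phase; a barrier is measured from the reactant at its lowest located minimum. On the two barriers side by side, the blind forecast that the two barriers would come out about the same does not hold: the barrier in electronic energy above the reactant at its lowest located minimum at ωB97M-V/def2-TZVP//B3LYP-D3(BJ)/def2-SVP in the gas phase for the cyclobutyl member, 27.7 kcal/mol, is lower than that for the isobutyl member, 31.6 kcal/mol. The blind forecast of 0.6 kcal/mol for the gap between the two barriers in electronic energy above the reactant at its lowest located minimum at ωB97M-V/def2-TZVP//B3LYP-D3(BJ)/def2-SVP in the gas phase came out 3.3 kcal/mol too small. In the calculation, the barrier in electronic energy above the reactant at its lowest located minimum at ωB97M-V/def2-TZVP//B3LYP-D3(BJ)/def2-SVP in the gas phase of the isobutyl member lies 3.9 kcal/mol above that of the cyclobutyl member.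

A barrier is one number, and the transition states still have to be read bond by bond. The change sits on C9, and the two bonds to ask about are H7-C7 and H7-N1. How far has each of them come in each member? Charges are IAO charges and bond orders are Wiberg bond orders in the IAO basis, at B3LYP-D3(BJ)/def2-SVP. H7-C7 and H7-N1 are about equally far along at the transition state of the cyclobutyl member, and H7-C7 and H7-N1 are about equally far along at the transition state of the isobutyl member.

Where on the path does each saddle point lie? The transition state is central in both members.

And the progress of the bonds, the charges on H7, C7 and N1, the evenness of the change? The two members are about the same in the mean share of their change in bond order that the two forming and breaking bonds have made, the charge on H7, the charge on C7, the charge on N1 and the synchronicity, all at the transition state.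

Where does the step end? In the calculation, the reaction energy in electronic energy between the reactant and the product, each at its lowest located minimum at ωB97M-V/def2-TZVP//B3LYP-D3(BJ)/def2-SVP in the gas phase for the cyclobutyl member, 1.4 kcal/mol, is lower than that for the isobutyl member, 4.5 kcal/mol.

And with the energies taken at the level of the geometries? The barrier in electronic energy above the reactant at its lowest located minimum at B3LYP-D3(BJ)/def2-SVP in the gas phase for the isobutyl member, 27.6 kcal/mol, is higher than that for the cyclobutyl member, 23.8 kcal/mol.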